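The forecaster had the drawn structures, the two bonds that change, the level, the medium and the question. It had no number from the calculation: no energy, no length, no charge. The step as drawn is `CC(C)(C)[N@@H+:1]([O-:4])[C:5](N)=O>>CC(C)(C)[NH:1][O:4][C:5](N)=O`.

A chemist can read a fair amount off that drawing. On the left, N1 is bonded to a tert-butyl group, a hydrogen, O4 and C5, with a formal plus charge on N1 and a formal minus charge on O4. C5 is a carbonyl carbon that also bears an amino group. On the right no formal charges remain, and O4 now links N1 to C5. C5-O4 forms and N1-C5 breaks, while the nitrogen-oxygen bond stays in place. The carbonyl group walks one atom along, from nitrogen to oxygen.

The forecaster pictured C5 bridging N1 and O4 with the nitrogen-oxygen bond left intact. It reasoned that the step should run strongly downhill, since a full separation of charge would give way to a neutral molecule. The forecaster argued that the oxide oxygen would be a potent internal nucleophile right beside an electrophilic carbon. It thought that the carbonyl oxygen would soak up negative charge during the attack, so that C5 would have no need to turn cationic. The amino group on C5 was thought by the forecaster to dampen that electrophilic character slightly. The forecaster judged that the main cost would be squeezing C5 between two atoms only a single bond apart. It weighed nothing else as heavily, and the barrier should then come from balancing that squeeze against the driving force. The forecaster concluded that a strongly exothermic step with its nucleophile already in position should have an early transition state. Such a structure would have N1-C5 only somewhat stretched from a normal amide bond, and C5-O4 would still be quite long. The forecaster guessed a figure for the barrier and one for each of these two lengths.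

Now to the calculation. The path has a single stage, and the optimised structure at the top has a single imaginary frequency of 397i cm-1.

How high is the climb? One convention covers the heights: unless something else is named, an energy here is an electronic energy at M06-2X/def2-TZVP on geometries from B3LYP-D3(BJ)/def2-SVP in the gas phase, and a barrier is counted from the minimum at the reactant end of the path. With the saddle point and the minima on both sides kept as optimised at B3LYP-D3(BJ)/def2-SVP, the barrier in electronic energy above the minimum at the reactant end of the path in the gas phase comes to 24.0 kcal/mol at B3LYP-D3(BJ)/def2-SVP, 21.5 kcal/mol at ωB97M-V/def2-TZVP and 21.7 kcal/mol at M06-2X/def2-TZVP. The blind forecast of 24.0 kcal/mol for the barrier in electronic energy above the minimum at the reactant end of the path at M06-2X/def2-TZVP//B3LYP-D3(BJ)/def2-SVP in the gas phase was 2.3 kcal/mol too high. The overall balance of the step is a reaction energy of -21.0 kcal/mol in electronic energy between the minima at the two ends of the path at M06-2X/def2-TZVP//B3LYP-D3(BJ)/def2-SVP in the gas phase.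

Next comes the bond that breaks. The optimised structures have N1-C5 measuring 1.56 Å at the reactant end of the path and N1-C5 measuring 1.56 Å at the transition state. The forecast of 1.62 Å for N1-C5 was 0.06 Å too long, which counts as a hit.

The carbon-oxygen bond that forms is the other length to check. The computed geometries have C5-O4 measuring 1.36 Å at the product end of the path and C5-O4 measuring 1.68 Å at the transition state. The forecast of 1.90 Å for C5-O4 was 0.22 Å too long.

Lengths are one measure, and the electrons are another. A note on terms comes in here: the bond orders are of Wiberg's kind, in the IAO basis and the charges are IAO charges, at B3LYP-D3(BJ)/def2-SVP. The oxide oxygen carries -0.66 e on O4 at the reactant end of the path and -0.50 e on O4 at the transition state. The nitrogen carries 0.09 e on N1 at the reactant end of the path and -0.01 e on N1 at the transition state. The carbonyl carbon carries 0.48 e on C5 at the reactant end of the path and 0.56 e on C5 at the transition state.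

Then the motion over the top. Of the stretching of the two forming and breaking bonds in the imaginary mode, C5-O4 makes up 81%, and of the stretching of the two forming and breaking bonds in the imaginary mode, N1-C5 makes up 19%.

What remains is the bonding at the top of the climb. The calculation puts a bond order of 0.48 for C5-O4 at the transition state and a bond order of 0.66 for N1-C5. C5-O4 has made 43% of its change in bond order, and N1-C5 has made 16% of its change in bond order. At the transition state, C5-O4 is further along than N1-C5. On average the two forming and breaking bonds stand at 29% of their change in bond order at the transition state. The blind forecast that the transition state would be early holds: the saddle point is early.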